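Both reactions share one skeleton. In each reactant, `C/[N:8]=[C:5](\C)[CH2:2][C:7](N)=O` and `C/[N:8]=[C:5](\O)[CH2:2][C:7](N)=O`, the imine nitrogen N8 is doubly bonded to C5, C5 is bonded to the methylene carbon C2, and C2 bears the amide carbon C7. In each product, `C[N:8]([C:7](N)=O)[C:5](C)=[CH2:2]` and `C[N:8]([C:7](N)=O)[C:5](O)=[CH2:2]`, the amide carbon sits on the nitrogen. C7-N8 forms and C2-C7 breaks. C2-C5 rises to a double bond and C5-N8 drops to a single bond. The four reacting atoms C2, C5, N8 and C7 make up a four-membered ring at the saddle point.

What is changed? The group on C5 alone: a methyl group in one member, a hydroxy group in the other. Where does C5 sit? It is a corner of the reacting ring, bonded to both N8 and C2. It takes part in neither the new bond nor the broken one, and two of its own bonds change their order.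

How high is the barrier in each member, and what does the exchange do to it? A word on the energies comes in here: what follows is electronic energy at B3LYP-D3/TZVP in the gas phase wherever nothing else is named, with each barrier counted from the reactant as the data set optimised it on its own. The energies are the RGD1 data set's own, at B3LYP-D3/TZVP; the set assigned each saddle point to its reaction with a trained classifier and reports no path followed from any of them at a DFT level; bond orders and charges are ours, at B3LYP-D3(BJ)/def2-SVP on the data set's geometries. The calculation gives the following for the pair: going from the methyl member to the hydroxy member raises the barrier in electronic energy at B3LYP-D3/TZVP in the gas phase (above the reactant as the data set optimised it on its own) by 2.4 kcal/mol, from 56.8 kcal/mol to 59.2 kcal/mol.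

What of the two saddle points? N8 and C2 are the neighbours of C5, and each holds one of the two bonds to the migrating carbon C7. How long are C7-N8 and C2-C7 there, and what share of its change has each made? For the second question, by bond order is meant the Wiberg bond order in the IAO basis, at B3LYP-D3(BJ)/def2-SVP on the data set's geometries. By the calculation, the two members are about the same in the C7-N8 distance, the C2-C7 distance, the share of its change in bond order that C7-N8 has made and the share of its change in bond order that C2-C7 has made, all at the transition state.

Where does the saddle point stand between the two sides? By the calculation, the transition state is central in both members.

What is left to ask is the energy of the product side, where the varied group sits on the new carbon-carbon double bond. By the calculation, the reaction energy in electronic energy at B3LYP-D3/TZVP in the gas phase (between the molecules of the two sides, each as the data set optimised it on its own) for the hydroxy member, 9.3 kcal/mol, is higher than that for the methyl member, 2.0 kcal/mol.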